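`C[C:7]([CH3:3])=[CH:6][N-:5][N+:2]#[C:8]c1ccncc1`

The question is what the barrier of this step is, and how the number changes with the kind of energy, the level of theory and the medium.

C8 carries a pyridine ring and is triply bonded to N2, which bears the positive charge, and N5 beside it bears the negative charge. N5 is joined to C6, a vinyl carbon double-bonded to C7, and C7 holds two methyl groups, one of them C3 with H3 on it. The reaction as drawn is `C[C:7]([CH3:3])=[CH:6][N-:5][N+:2]#[C:8]c1ccncc1>>C[C:7](=[CH2:3])/[CH:6]=[N:5]\[N:2]=[CH:8]\c1ccncc1`. H3 moves from C3 to C8: H3-C8 forms and H3-C3 breaks. C3-C7 rises to a double bond, C7-C6 drops to a single bond and C6-N5 rises to a double bond, while the triple bond N2-C8 becomes a double bond.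

The step drawn here, read from left to right, is a [1,6] shift of hydrogen from a methyl group, cis to the dipole on the far carbon of the vinyl group, to the nitrile carbon of an N-vinyl nitrile imine, giving an azine. This shift is one of two rival steps of this nitrile imine, and this calculation does not show it to beat the other, ring closure to a 4H-pyrazole.

Two things are open. How high does the saddle point stand above the reactant? And how much of that height depends on the way it is counted?

Unless something else is named, an energy here is an electronic energy at ωB97M-V/def2-TZVP on geometries from B3LYP-D3(BJ)/def2-SVP in the gas phase and a barrier is counted from the reactant at its lowest located minimum. The step then has a barrier that comes to 26.4 kcal/mol in electronic energy above the reactant at its lowest located minimum at ωB97M-V/def2-TZVP//B3LYP-D3(BJ)/def2-SVP in the gas phase.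

Now the kinds of energy, one after the other, beginning from this bare value. With zero-point energy included, the step shows a barrier that comes to 23.8 kcal/mol in electronic energy with zero-point energy above the reactant at its lowest located minimum at ωB97M-V/def2-TZVP//B3LYP-D3(BJ)/def2-SVP in the gas phase. The enthalpy of activation is the difference in enthalpy between the saddle point and the reactant. On the enthalpy scale the step has a barrier that comes to 22.9 kcal/mol in enthalpy above the reactant at its lowest located minimum at ωB97M-V/def2-TZVP//B3LYP-D3(BJ)/def2-SVP in the gas phase. Harmonic free energy gives a barrier that comes to 26.0 kcal/mol in free energy (harmonic, 1 atm) above the reactant at its lowest located minimum at ωB97M-V/def2-TZVP//B3LYP-D3(BJ)/def2-SVP in the gas phase. The other standard state carries a barrier that comes to 26.0 kcal/mol in free energy (harmonic, 1 M) above the reactant at its lowest located minimum at ωB97M-V/def2-TZVP//B3LYP-D3(BJ)/def2-SVP in the gas phase. With the low modes treated after Grimme, the saddle point has a barrier that comes to 25.2 kcal/mol in free energy (low modes after Grimme, 1 atm) above the reactant at its lowest located minimum at ωB97M-V/def2-TZVP//B3LYP-D3(BJ)/def2-SVP in the gas phase. That treatment at the other standard state gives a barrier that comes to 25.2 kcal/mol in free energy (low modes after Grimme, 1 M) above the reactant at its lowest located minimum at ωB97M-V/def2-TZVP//B3LYP-D3(BJ)/def2-SVP in the gas phase.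

Next comes the level of theory. Level after level on the same structures (the saddle point and the minima on both sides, from B3LYP-D3(BJ)/def2-SVP), the barrier in electronic energy above the reactant at its lowest located minimum in the gas phase reads 26.1 kcal/mol at B3LYP-D3(BJ)/def2-SVP, 26.6 kcal/mol at B3LYP-D3(BJ)/def2-TZVP, 26.8 kcal/mol at ωB97X-D/def2-TZVP and 26.4 kcal/mol at ωB97M-V/def2-TZVP. Each of the other levels can be set beside the level of the geometry. Set against B3LYP-D3(BJ)/def2-SVP, B3LYP-D3(BJ)/def2-TZVP//B3LYP-D3(BJ)/def2-SVP moves the barrier, counted from the reactant at its lowest located minimum, by 0.5 kcal/mol: the two values count as about the same; both barriers are in electronic energy in the gas phase. In the second comparison, set against B3LYP-D3(BJ)/def2-SVP, ωB97X-D/def2-TZVP//B3LYP-D3(BJ)/def2-SVP moves the barrier, counted from the reactant at its lowest located minimum, by 0.7 kcal/mol: the two values count as about the same; both barriers are in electronic energy in the gas phase.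

Does the medium move the barrier? Going from the gas phase to a conductor-like polarizable continuum model of acetonitrile at B3LYP-D3(BJ)/def2-SVP, in electronic energy, moves the barrier, counted from the reactant at its lowest located minimum, by 0.6 kcal/mol: the two values count as about the same. Next, going from the gas phase to the SMD (solvation model based on density) continuum model of acetonitrile at B3LYP-D3(BJ)/def2-SVP, in electronic energy, moves the barrier, counted from the reactant at its lowest located minimum, by 0.3 kcal/mol: the two values count as about the same. With the other solvent, going from the gas phase to a conductor-like polarizable continuum model of toluene at B3LYP-D3(BJ)/def2-SVP, in electronic energy, moves the barrier, counted from the reactant at its lowest located minimum, by 0.3 kcal/mol: the two values count as about the same. Its second model completes the set: going from the gas phase to the SMD (solvation model based on density) continuum model of toluene at B3LYP-D3(BJ)/def2-SVP, in electronic energy, moves the barrier, counted from the reactant at its lowest located minimum, by 0.3 kcal/mol: the two values count as about the same.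

The step has a reaction energy of -23.4 kcal/mol in electronic energy between the minima at the two ends of the path at B3LYP-D3(BJ)/def2-SVP in the gas phase. The path closes with a reaction energy of -30.1 kcal/mol in electronic energy between the minima at the two ends of the path at ωB97M-V/def2-TZVP//B3LYP-D3(BJ)/def2-SVP in the gas phase.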